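`C=C[C:8]#[N+:9][O-:4].O=C/[CH:5]=[CH:7]/Cl`

Student: When these two molecules join, where along the path does the top of the barrier lie, and how do the two new bonds look on the way?

Tutor: Look at the ring in which the bonds change. Its five atoms are C8, N9 and O4 from `C=C[C:8]#[N+:9][O-:4]` and C5 and C7 from `O=C/[CH:5]=[CH:7]/Cl`. In the three-atom partner, C8 carries a vinyl group and is triply bonded to N9, which bears a positive formal charge; O4 sits at the end with a negative one. In the two-atom partner, C5 carries the aldehyde group and C7 the chlorine. The product is `C=C[C:8]1=[N:9][O:4][C@H:7](Cl)[C@H:5]1C=O`, a five-membered ring.

Now read the bond changes off the drawings. C8-C5 forms and O4-C7 forms; these two new bonds close the ring. The triple bond C8-N9 drops to a double bond, and C5-C7 drops to a single bond. The vinyl group, the aldehyde group and the chlorine are kept as they are.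

That leaves several things open. How high is the climb? Where on the path does the transition state stand? How long are the two new bonds at points along the way, and what bond orders do they have? Does the path pass through separate stages?

Two conventions are needed to talk about this. For the energies, the level is B3LYP-D3(BJ)/def2-SVP in the gas phase and the energies are given in electronic energy, unless something else is named; a barrier is counted from the complex of the two partners. For the bonds, by bond order is meant the Wiberg bond order in the IAO basis, by charge the IAO charge.

Start with the overall form of the path: the path has a single stage. As for the position of its top, the transition state comes at 37% of the stretch of the path in which the bonds change, and judged by how far the bond changes have come, the transition state is early. The height of that top comes out as a 15.9 kcal/mol barrier in electronic energy above the complex of the two partners at B3LYP-D3(BJ)/def2-SVP in the gas phase. A second energy evaluation on the same geometries yields an 18.1 kcal/mol barrier in electronic energy above the complex of the two partners at ωB97M-V/def2-TZVP//B3LYP-D3(BJ)/def2-SVP in the gas phase.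

Now walk on past the top and keep your eye on the two contacts that close the ring, the carbon-carbon one and the oxygen-carbon one. Note their lengths and their bond orders, and note the energy beside them. 51% into the stretch of the path in which the bonds change, the electronic energy at B3LYP-D3(BJ)/def2-SVP in the gas phase stands at 13.0 kcal/mol above the complex of the two partners; C8-C5 is 1.99 Å long (bond order 0.52), O4-C7 is 2.08 Å long (0.42).

You also asked how the two new bonds look relative to their own full change. The calculation marks a midpoint for each. C8-C5 is half changed at 49% of the stretch of the path in which the bonds change, and O4-C7 is half changed at 58% of that stretch.

What remains is the product end of the stretch. Look at the same two bonds once more, and at where the energy now stands with respect to the starting complex. 97% into the stretch of the path in which the bonds change, the electronic energy at B3LYP-D3(BJ)/def2-SVP in the gas phase stands at 23.3 kcal/mol below the complex of the two partners; C8-C5 is 1.57 Å long (bond order 0.93), O4-C7 is 1.55 Å long (0.88).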